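On the azide `N#CC[N:5]=[N+:1]=[N-:2]`, the end nitrogen N5 carries a methylene group bearing a cyano group; on the alkene `C[C:3](C)=[CH:6]C=O`, C3 carries two methyl groups, and C6 carries one hydrogen and a carbonyl group. With its reacting atoms labelled, the step is drawn as `N#CC[N:5]=[N+:1]=[N-:2].C[C:3](C)=[CH:6]C=O>>C[C:3]1(C)[N:2]=[N:1][N:5](CC#N)[C@@H:6]1C=O`. As drawn, from left to right, this step is a 1,3-dipolar cycloaddition of an azide to an alkene.

The azide is a chain of three nitrogens, N5, N1 and N2, with a formal positive charge on N1 and a formal negative charge on N2. The alkene has its double bond between C3 and C6, and the carbonyl carbon attached to C6 also bears a hydrogen. The product side holds one molecule, `C[C:3]1(C)[N:2]=[N:1][N:5](CC#N)[C@@H:6]1C=O`. Its ring has five members: C3, N2, N1, N5 and C6. Two bonds are new on this side: N5-C6 forms, joining the nitrogen that bears the methylene group to the carbon that bears the carbonyl group, and N2-C3 forms, joining the terminal nitrogen to the carbon with the two methyl groups. N5-N1 drops to a single bond, and C6-C3 drops to a single bond. In the product, a double bond joins N1 and N2, and no atom bears a formal charge. C6 is a stereocentre there, drawn in one configuration.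

A reaction energy is the difference between the separate, relaxed molecules of the two sides; electronic energies in the gas phase are used throughout; only the level of the energy changes: the geometries are those of B3LYP-D3(BJ)/def2-SVP. The reaction energy of this step is -28.5 kcal/mol at M06-2X/def2-TZVP, -31.8 kcal/mol at ωB97M-V/def2-TZVP: the reaction energy shifts by -3.3 kcal/mol. Over 636 counted steps of this class, the median shift is -3.4 kcal/mol and eight of ten fall between -4.0 kcal/mol and -2.8 kcal/mol; among those counted, this step lies inside that span. For a further step of this class, the estimate of the reaction energy at ωB97M-V/def2-TZVP is the value at M06-2X/def2-TZVP less 3.4 kcal/mol, allowing 0.6 kcal/mol, as far as that span reaches from the median; that margin is on the change of level alone. Applied to this step, the rule turns -28.5 kcal/mol into -31.9 kcal/mol (less 3.4 kcal/mol); the value computed at ωB97M-V/def2-TZVP is -31.8 kcal/mol, 0.1 kcal/mol away, inside the margin.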